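`C/[N+:8]([O-:9])=[CH:2]/c1ccccc1F.[CH:4]#[CH:7]>>C[N:8]1[O:9][CH:7]=[CH:4][C@@H:2]1c1ccccc1F`

`CC(=O)/[CH:2]=[N+:8](/C)[O-:9].[CH:4]#[CH:7]>>CC(=O)[C@@H:2]1[N:8](C)[O:9][CH:7]=[CH:4]1`

One class holds both reactions shown: taken from left to right as drawn, either one is a 1,3-dipolar cycloaddition of a nitrone to an alkyne.

Both reactions share their second molecule, ethyne, whose carbons are C4 and C7, and in both the nitrone carries a methyl group on N8. On the left-hand side of each stand two separate molecules: the nitrone, with its double bond C2-N8, a formal positive charge on N8 and a formal negative charge on O9, and the alkyne, with its triple bond C4-C7. On the right-hand side of each stands one neutral molecule, a five-membered ring running through C2, N8, O9, C7 and C4. Two bonds are new there: C2-C4 forms and O9-C7 forms. C2-N8 drops to a single bond, and C4-C7 appears as a double bond in the ring. No link between the labelled atoms is gone. The one group that is changed sits on C2: the 2-fluorophenyl member has a 2-fluorophenyl group there, and the acetyl member an acetyl group, attached through its carbonyl carbon. On both sides of each reaction this group is bonded directly to C2, itself an atom whose bonds change.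

Lower means further towards the negative; at 1.0 kcal/mol or less apart, two reaction energies are too close to call; right-hand side less left-hand side, taken between the separate, relaxed molecules of the two sides: that is either member's reaction energy; gas phase and electronic energy are common to the four reaction energies; structures are not part of the comparison: reactants and products are those optimised at B3LYP-D3(BJ)/def2-SVP for both levels.

The 2-fluorophenyl member's reaction energy at B3LYP-D3(BJ)/def2-SVP amounts to -44.9 kcal/mol, the acetyl member's to -48.0 kcal/mol; the two differ by 3.1 kcal/mol, with the acetyl member the lower.

At B3LYP-D3(BJ)/def2-TZVP the 2-fluorophenyl member shows a reaction energy of -38.5 kcal/mol, the acetyl member one of -42.0 kcal/mol: the acetyl member is lower in reaction energy by 3.5 kcal/mol.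

Run the acetyl member's reaction forwards and the 2-fluorophenyl member's backwards, on paper: the energy of that exchange is the acetyl member's reaction energy less the 2-fluorophenyl member's.

The shifts from B3LYP-D3(BJ)/def2-SVP to B3LYP-D3(BJ)/def2-TZVP are +6.4 kcal/mol (the 2-fluorophenyl member) and +6.0 kcal/mol (the acetyl member); that takes the difference from -3.1 kcal/mol to -3.5 kcal/mol: a change of 0.4 kcal/mol.

For 482 counted pairs from 461 reactions of the class, one reaction energy shifts by 7.5 kcal/mol and a pair's difference by 0.6 kcal/mol (median sizes); in eight pairs out of ten the difference changes by 1.1 kcal/mol at most; ranking is possible at B3LYP-D3(BJ)/def2-SVP for 315 pairs: at B3LYP-D3(BJ)/def2-TZVP the ranking comes out the same in 285, opposite in none, too close to call in 30; the pairs counted for the class include this pair.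

On a further pair from this class, the difference at B3LYP-D3(BJ)/def2-TZVP can be put equal to the one at B3LYP-D3(BJ)/def2-SVP, a rule that is off by 1.1 kcal/mol or less eight times out of ten; the ranking is kept in 285 of 315 ranked pairs; for a single reaction energy the median shift is 7.5 kcal/mol: at least twice a difference's 0.6 kcal/mol; the counts compare one setting with the other and give no verdict on either level.

This pair's own difference changes by 0.4 kcal/mol between the two settings, within the rule's 1.1 kcal/mol; the ranking is the same both times: the acetyl member lies lower at B3LYP-D3(BJ)/def2-SVP and at B3LYP-D3(BJ)/def2-TZVP.

How often such an estimate holds was counted on some computed cases of the class; for further cases it may hold less often.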